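What can be read off the drawing before any number is asked for? The reactant `[H]/[N:3]=[C:2](/C)[CH:7](C)[O:6][CH3:9]` carries an imine nitrogen N3 with one hydrogen, doubly bonded to C2, and C2 bears a methyl group. Next to C2 stands C7, which holds a methyl group of its own and the ether oxygen O6. O6 in turn carries the methyl carbon C9, and H9 is one of the hydrogens on C9. The products are the enamine `C/[CH:7]=[C:2](\C)[NH2:3]` and formaldehyde `[CH2:9]=[O:6]`. To get from one side to the other, N3-H9 forms, C9-H9 breaks and C7-O6 breaks. In the drawing C9-O6 rises to a double bond, C7-C2 rises to a double bond, and C2-N3 drops to a single bond. The reacting atoms N3, C2, C7, O6, C9 and H9 form a ring of six atoms at the transition state.

What would one expect from these structures alone? The forecaster pictured the electrons moving once around that ring, and it reasoned that the path should therefore run in one stage. The forecaster argued that the emerging carbonyl group should ease the barrier, but it thought that giving up a hydrogen from a methyl carbon next to oxygen would still be costly. The forecaster reasoned that the light hydrogen travels a short way and should run ahead of the carbon-oxygen cleavage. The forecaster judged that bonds of comparable strength are exchanged, so it expected a central transition state.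

Before any number can be weighed, two conventions have to be known. On the energies: unless something else is named, an energy here is an electronic energy at B3LYP-D3(BJ)/def2-SVP in the gas phase, and a barrier is counted from the minimum at the reactant end of the path. On the bonds: by bond order is meant the Wiberg bond order in the IAO basis.

Where do H9 and O6 stand near the start of the stretch? In the calculation, at 3% of the stretch of the path in which the bonds change the electronic energy at B3LYP-D3(BJ)/def2-SVP in the gas phase is 15.4 kcal/mol above the minimum at the reactant end of the path, with N3-H9 at 1.91 Å (bond order 0.05), C9-H9 at 1.11 Å (0.91), C7-O6 at 1.53 Å (0.88). The next thing to look at is the position of H9 between its two partners, and the length of the bond from C7 to O6, close to the top of the profile. There, at 51% of that stretch the energy is 47.4 kcal/mol, with N3-H9 at 1.44 Å (bond order 0.29), C9-H9 at 1.24 Å (0.62), C7-O6 at 1.93 Å (0.51).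

How high is the top itself? The path passes over a barrier in electronic energy above the minimum at the reactant end of the path at B3LYP-D3(BJ)/def2-SVP in the gas phase that comes to 49.2 kcal/mol. A second level on the same geometry yields a barrier in electronic energy above the minimum at the reactant end of the path at ωB97M-V/def2-TZVP//B3LYP-D3(BJ)/def2-SVP in the gas phase that comes to 57.9 kcal/mol. Set against the height of the path's own level, the blind forecast of 42.0 kcal/mol for the barrier in electronic energy above the minimum at the reactant end of the path at B3LYP-D3(BJ)/def2-SVP in the gas phase came out 7.2 kcal/mol too low.

Does anything interrupt the passage from reactant end to product end? The blind forecast that the path would run in one stage holds: the path runs in one stage.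

Where along the stretch does the saddle point lie? Computed on the same scale as the two points above, the transition state comes at 57% of the stretch of the path in which the bonds change. As for its character, the blind forecast that the transition state would be central holds: judged by how far the bond changes have come, the transition state is central.

One question remains, that of the sequence of hydrogen transfer and cleavage. For the bond to nitrogen, N3-H9 is half changed at 57% of the stretch of the path in which the bonds change; for the bond to oxygen, C7-O6 is half changed at 53% of that stretch. Turning to the sequence: the blind forecast that N3-H9 would change before C7-O6 along the path stays open: the calculation does not settle it.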